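`n1c(C)n(c(-c2ccc(c([c:3]2)N(C[CH:1]=[CH2:4])C(=O)c2ccc(OCc3ccccn3)cc2)C)c1)C`

How far apart are C3 and C4 in the transition structure, and what does C4-C1 look like there?

The reaction as drawn: `n1c(C)n(c(-c2ccc(c([c:3]2)N(C[CH:1]=[CH2:4])C(=O)c2ccc(OCc3ccccn3)cc2)C)c1)C>>C(c1ccc(OCc2ccccn2)cc1)(N1c2c(C)ccc(-c3n(c(C)nc3)C)[c:3]2[CH2:4][CH:1]C1)=O`

As drawn, the step is a closure of a six-membered ring by an aryl radical on an allyl group.

Read the drawing before anything else. C3 is the open carbon of the aryl ring, the radical site. One ring neighbour of C3 carries the dimethylimidazole ring, and the other carries the amide nitrogen. That nitrogen also bears the benzoyl group with its pyridylmethoxy tail, and the allyl chain. In that chain C1 is the inner alkene carbon, joined to the methylene next to nitrogen, and C4 is the outer methylene end.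

Bond changes: C4-C3 forms. Nothing is drawn as breaking, but C4-C1 turns into a single bond, and in the product C1 carries the open valence. The new ring runs through C3, the nitrogen-bearing ring carbon, the nitrogen, the methylene, C1 and C4.

Open questions for later me: what do the two bonds look like at the transition state, how high is the climb, and where does the step finish?

Geometry comes first. The computation returns C4-C3 of length 2.36 Å at the saddle, beside C4-C1 of length 1.34 Å at the transition state. For scale, I set C4-C1 measuring 1.32 Å at the reactant end of the path next to C4-C1 measuring 1.49 Å at the end of the path. The closing bond comes out with C4-C3 at 1.51 Å at the end of the path.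

Now the energies. For these, the scale is gas-phase electronic energy, from the path's first minimum. Behind the structures and energies stands OrbMol v2, which is a neural network potential.

How high is the climb? The calculation puts it at a barrier of 4.5 kcal/mol. The barrier comes from a single starting conformer.

And the finish? The step comes out with a reaction energy of -39.0 kcal/mol from start to end of the path. The potential imitates ωB97M-V with def2-TZVPD.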